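The bonds to make and break stand in `C[N:1]1N[C:3](=O)[CH:7](C)[C:4]1=O>>C[CH:7]=[C:4]=O.C[N:1]1N[C:3]1=O`: N1-C3 has to form, and C7-C3 and N1-C4 have to break. The class of this step gathers steps that start from one molecule, drawn from two public data sets and recomputed at one level, in each of which, as here, a carbon-nitrogen bond forms, a carbon-carbon bond breaks, a carbon-nitrogen bond breaks and a carbon-carbon single bond becomes a double bond. For the class it counts which bonds change and which of them share an atom, nothing else in the molecule; no member has more than 10 non-hydrogen atoms. The starting molecule `C[CH:7]1[C:3](=O)N[N:1](C)[C:4]1=O` is a five-membered ring of N1, a second nitrogen, C3, C7 and C4, with the two nitrogens bonded to each other. N1 carries a methyl group and is bonded to the carbonyl carbon C4. The second nitrogen carries a hydrogen and is bonded to the carbonyl carbon C3. C7 is bonded to both carbonyl carbons and carries a methyl group and one hydrogen. None of the three molecules bears a formal charge as drawn. The step takes the one ring apart into two molecules. C7-C4 rises to a double bond, which makes `C[CH:7]=[C:4]=O`, a ketene in which C4 now bears C7 and its oxygen, each by a double bond. The other product, `C[N:1]1N[C:3]1=O`, has a new three-membered ring of N1, the second nitrogen and C3, where C3 now bears both nitrogens and the oxygen. The reacting atoms N1, C3, C7 and C4 form a ring of four atoms at the saddle point. B3LYP-D3(BJ)/def2-SVP, gas phase, for energies, geometries and harmonic frequencies alike; in this class one molecule passes through the saddle point, and both barriers count from the minimum at the reactant end of the path. Zero-point energy is what a molecule's vibrations keep at absolute zero; a barrier takes in its change from starting point to saddle point. This step's barrier goes from 96.2 kcal/mol in electronic energy to 93.2 kcal/mol with zero-point energy: by -3.0 kcal/mol. 387 of this class's steps give a median correction of -2.6 kcal/mol; their middle four fifths span -3.4 kcal/mol to -1.6 kcal/mol; the step told here lies inside that range. A margin of 1.0 kcal/mol around the electronic barrier less 2.6 kcal/mol took in at least four in five of these steps: keep it for a further step. Here: 96.2 kcal/mol less 2.6 kcal/mol leaves 93.6 kcal/mol, against 93.2 kcal/mol computed: 0.4 kcal/mol apart, inside the margin.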